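`[H]/N=[C:13](\[N:9]=[CH:12]\C(C)O)[CH3:1]>>[H]/N=[C:13](\[NH+:9]=[CH:12]\[C@H](C)O)[CH2-:1]` and `O=[CH:7][NH:6]N[CH:11]=[O:5]>>O=[CH:7][O:5][CH:11]1N[NH:6]1` are two rearrangements, the first reaction and the second reaction of this comparison, each drawn with labels on the atoms whose bonds change. The first reaction starts from one open chain, `[H]/N=[C:13](\[N:9]=[CH:12]\C(C)O)[CH3:1]`. Its centre is C13, a carbon with three neighbours: an imine nitrogen that carries one hydrogen and is double-bonded to C13, the methyl carbon C1, and the nitrogen N9. N9 has no hydrogen in the reactant; it is single-bonded to C13 and double-bonded to C12. C12 bears one hydrogen and is joined to a carbon that holds a methyl group and a hydroxyl group. Ten bonds to hydrogen can be counted in this chain: three on C1, one on the imine nitrogen, one on C12, one on the alcohol carbon, three on the other methyl group and one on the hydroxyl oxygen. H1 is one of the three hydrogens on C1. In the reaction C1-H1 breaks and N9-H1 forms, and H1 ends on a nitrogen two bonds away from the carbon it left. No other atom changes its neighbours. The product `[H]/N=[C:13](\[NH+:9]=[CH:12]\[C@H](C)O)[CH2-:1]` keeps the chain and both drawn double bonds; C1 is now a methylene group with a formal negative charge, and N9, now bonded to C13, the former H1 and C12, has a formal positive charge. The two charges cancel, the product is neutral overall, and both charged atoms are attached to C13. The count of bonds to hydrogen is ten at the end too: one carbon-hydrogen bond has been exchanged for one nitrogen-hydrogen bond. Each barrier is counted from the minimum at the reactant end of the path; all stand at ωB97M-V/def2-TZVP on geometries from B3LYP-D3(BJ)/def2-SVP in the gas phase. Zero-point and thermal terms come from a frequency calculation at B3LYP-D3(BJ)/def2-SVP, at 298.15 K. The barrier of the first reaction, kind by kind, in kcal/mol: 72.5 (electronic energy), 68.9 (with zero-point energy), 68.5 (enthalpy), 69.4 (free energy, harmonic, 1 atm), 69.3 (free energy, low modes after Grimme, 1 M).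

The second reaction starts from `O=[CH:7][NH:6]N[CH:11]=[O:5]`, a hydrazine whose two nitrogens each carry one hydrogen and one formyl group. The molecule is symmetric as drawn, and the labels single out one part of each side: N6 with its formyl carbon C7 on one side, and the formyl carbon C11 with its oxygen O5 on the other. The unlabelled nitrogen lies between N6 and C11, and the oxygen on C7 stays unlabelled too. Four bonds to hydrogen are present, one on each nitrogen and one on each formyl carbon, and all four keep their partners. The changes lie among carbon, nitrogen and oxygen: N6-C7 breaks, C7-O5 forms and N6-C11 forms. The formyl group around C7 passes from nitrogen to oxygen, while N6 takes C11 as its new carbon partner. C11-O5 drops to a single bond in the same step. At the saddle point the reacting atoms N6, C7, O5 and C11 form a ring of four atoms. The product `O=[CH:7][O:5][CH:11]1N[NH:6]1` holds a formate ester, in which O5 links C7 to C11. It also holds a ring of three atoms, one carbon and two nitrogens, that the reactant lacks. C11, a carbonyl carbon at the start, ends with four single bonds: to O5, to the two nitrogens and to its hydrogen. From electronic energy to free energy, the second reaction's barrier in kcal/mol reads 67.8 (electronic energy), 66.8 (zero-point energy added), 66.0 (enthalpy), 68.3 (free energy, harmonic, 1 atm), 68.0 (free energy, low modes after Grimme, 1 M). A move of the standard state from 1 atm to 1 M changes neither free-energy barrier: one species goes in and one saddle point comes out in each reaction. What is left of the last step once the standard state is set aside, -0.1 in the first reaction and -0.3 kcal/mol in the second, is the low modes' treatment after Grimme.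

The drawings show several shared features. Each reaction turns one neutral molecule into one isomer, each keeps its count of bonds to hydrogen, and each moves a unit from one atom to a nearby nitrogen or oxygen of the same chain. Elsewhere the drawings part. The reactant of the first reaction contains two carbon-nitrogen double bonds, a hydroxyl group and two methyl groups; the reactant of the second reaction contains two carbonyl groups and a nitrogen-nitrogen bond. The hydrogen shift leaves an open chain and creates two formal charges; the formyl migration closes a ring of three atoms and leaves every atom free of formal charge. The migrating unit is a single atom in the first reaction and a group of three atoms in the second reaction. Read off the lists of changing bonds, one or more of the bonds that form or break in the first reaction end at a hydrogen atom, in the second reaction none does; both start from one molecule and end as one. Between the hydrogen shift and the formyl migration the calculation finds that in electronic energy the first reaction's barrier is the higher by 4.7 kcal/mol, in free energy (low modes after Grimme, 1 M) by 1.3 kcal/mol: the gap has shrunk by 3.4 kcal/mol. For the migrating hydrogen on one side and the migrating formyl group on the other, adding zero-point energy moves the first reaction's barrier by -3.6 and the second reaction's by -1.0 kcal/mol: the first reaction's step is the lower by 2.6 kcal/mol. Where the bonds to hydrogen are counted off the two reactants, the first reaction has ten modes above 2,500 cm-1 in the reactant and nine at the saddle point; the second has four and four; in both the first count equals the number of bonds to hydrogen atoms. With C1-H1 as the bond to hydrogen that breaks, the modes above 2,500 cm-1 move the first reaction's barrier by -4.2 and the second's by +0.1 kcal/mol: the first reaction's part is the lower by 4.3 kcal/mol; all other modes together move the first's by +0.6 and the second's by -1.1 kcal/mol. As in 79 of 100 pairs of this kind, the reaction with a hydrogen among the atoms whose bonds form or break has the lower zero-point step. The modes above 2,500 cm-1 are the stretches of the bonds to hydrogen; in the first reaction the one such bond that breaks has no stretch of that kind at the saddle point: it has become the motion over the barrier, which carries no zero-point energy: so the first reaction's barrier with zero-point energy falls. For the hydrogen shift, -3.6 kcal/mol is the first reaction's zero-point step; the 624 reactions from one molecule, where a hydrogen goes from carbon to nitrogen, have a median of -3.9, with the first tenth at -4.9 and the last at -3.1 kcal/mol: it lies between the two tenths. With the formyl group as the migrating unit, the second reaction's zero-point step, -1.0 kcal/mol, lies between the first and the last tenth of the 2,894 reactions from one molecule with no hydrogen among the atoms whose bonds form or break, whose changing bonds close a ring of four: median -1.9, first and last tenth -3.3 and -0.8 kcal/mol.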